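The reaction is `O=C(C(F)(F)F)[C:9](/[CH:5]=[CH:7]\[CH:6]=[CH2:3])=[C:8]=[O:10]>>O=C(C(F)(F)F)[C:9]1=[CH:5][CH:7]=[CH:6][CH2:3][C:8]1=[O:10]`. On the left, C9 carries a trifluoroacetyl group and is doubly bonded to the ketene carbon C8, which in turn is doubly bonded to O10. The other substituent on C9 is a chain running through C5, C7 and C6 to the methylene end C3, with double bonds between C5 and C7 and between C6 and C3.

The step drawn here, read from left to right, is a six-electron ring closure of a dienylketene to a cyclohexa-2,4-dienone.

C8-C3 forms, and no bond breaks. C9-C5 rises to a double bond, C7-C6 rises to a double bond, C8-C9 drops to a single bond, C5-C7 drops to a single bond and C6-C3 drops to a single bond. On the right, C3 is a methylene group beside the ring carbonyl at C8, and the trifluoroacetyl group remains on C9.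

From these structures alone, the closure should be easy. The forecaster reasoned that C8 could accept the new bond with its in-plane orbital, and that the chain would need only slight twisting. The cost was expected to lie mostly in rotation about the C7-C6 bond and in some pyramidalization at C3 and C8. The trifluoroacetyl group should change the energetics only slightly, because it would stay conjugated through C9 and C5 in the product. For the overall energy, the forecaster argued that a new carbon-carbon sigma bond would replace the ketene's carbon-carbon pi bond, which it judged the weakest of the set. The step should be clearly downhill, though lost conjugation with the trifluoroacetyl group and eclipsing at the new methylene should temper it slightly.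

Unless something else is named, an energy here is an electronic energy at ωB97M-V/def2-TZVP on geometries from B3LYP-D3(BJ)/def2-SVP in the gas phase, and a barrier is counted from the reactant at its lowest located minimum. For this closure the calculation finds a barrier of 13.2 kcal/mol in electronic energy above the reactant at its lowest located minimum at ωB97M-V/def2-TZVP//B3LYP-D3(BJ)/def2-SVP in the gas phase. The blind forecast of 13.0 kcal/mol for the barrier in electronic energy above the reactant at its lowest located minimum at ωB97M-V/def2-TZVP//B3LYP-D3(BJ)/def2-SVP in the gas phase lies 0.2 kcal/mol under the calculated value and counts as a hit.

That figure is one of several that can be attached to a single saddle point, and the same structures can be evaluated by other methods. The barrier in electronic energy above the reactant at its lowest located minimum in the gas phase, always with the saddle point and the minima on both sides as optimised at B3LYP-D3(BJ)/def2-SVP, comes to 10.3 kcal/mol at B3LYP-D3(BJ)/def2-SVP, 9.5 kcal/mol at B3LYP-D3(BJ)/6-31G(d), 11.2 kcal/mol at M06-2X/6-31G(d), 10.4 kcal/mol at PBE0-D3(BJ)/def2-TZVP and 13.2 kcal/mol at ωB97M-V/def2-TZVP. The comparison with the method used for the geometries comes next. Set against B3LYP-D3(BJ)/def2-SVP, B3LYP-D3(BJ)/6-31G(d)//B3LYP-D3(BJ)/def2-SVP moves the barrier, counted from the reactant at its lowest located minimum, by 0.8 kcal/mol, which counts as about the same, both in electronic energy in the gas phase, and set against B3LYP-D3(BJ)/def2-SVP, M06-2X/6-31G(d)//B3LYP-D3(BJ)/def2-SVP moves the barrier, counted from the reactant at its lowest located minimum, by 0.9 kcal/mol, which counts as about the same, both in electronic energy in the gas phase. A third comparison completes the set: set against B3LYP-D3(BJ)/def2-SVP, PBE0-D3(BJ)/def2-TZVP//B3LYP-D3(BJ)/def2-SVP moves the barrier, counted from the reactant at its lowest located minimum, by 0.1 kcal/mol, which counts as about the same, both in electronic energy in the gas phase.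

The surrounding medium is the last thing varied. Going from the gas phase to a conductor-like polarizable continuum model of toluene at B3LYP-D3(BJ)/def2-SVP, in electronic energy, moves the barrier, counted from the reactant at its lowest located minimum, by 0.8 kcal/mol, which counts as about the same, and going from the gas phase to the SMD (solvation model based on density) continuum model of toluene at B3LYP-D3(BJ)/def2-SVP, in electronic energy, lowers the barrier, counted from the reactant at its lowest located minimum, by 1.2 kcal/mol. With the second solvent, going from the gas phase to a conductor-like polarizable continuum model of acetonitrile at B3LYP-D3(BJ)/def2-SVP, in electronic energy, lowers the barrier, counted from the reactant at its lowest located minimum, by 1.5 kcal/mol, and going from the gas phase to the SMD (solvation model based on density) continuum model of acetonitrile at B3LYP-D3(BJ)/def2-SVP, in electronic energy, lowers the barrier, counted from the reactant at its lowest located minimum, by 2.1 kcal/mol.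

The path ends in the ring ketone `O=C1CC=CC=C1C(=O)C(F)(F)F`, with a -23.4 kcal/mol reaction energy in electronic energy between the minima at the two ends of the path at ωB97M-V/def2-TZVP//B3LYP-D3(BJ)/def2-SVP in the gas phase. Beside it stands a -23.7 kcal/mol reaction energy in electronic energy between the minima at the two ends of the path at B3LYP-D3(BJ)/def2-SVP in the gas phase. A third figure for the step is a -21.8 kcal/mol reaction energy in electronic energy between the separate, relaxed molecules of the two sides at ωB97M-V/def2-TZVP//B3LYP-D3(BJ)/def2-SVP in the gas phase. The blind forecast of -22.0 kcal/mol for the reaction energy in electronic energy between the separate, relaxed molecules of the two sides at ωB97M-V/def2-TZVP//B3LYP-D3(BJ)/def2-SVP in the gas phase lies 0.2 kcal/mol under the calculated value and counts as a hit.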